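What sits on the reacting atoms as drawn? The step is `N#CC[C:8](CC#N)=[S+:6][O-:5].C[C:9]#[C:1]CO>>C[C:9]1=[C:1](CO)[C:8](CC#N)(CC#N)[S:6][O:5]1`. Here partner A is `N#CC[C:8](CC#N)=[S+:6][O-:5]`, which bears O5, S6 and C8, and partner B is `C[C:9]#[C:1]CO`, which bears C1 and C9. C8 carries two cyanomethyl groups and is double-bonded to S6, which bears a formal positive charge; O5, bonded to S6, bears a formal negative charge. C9 carries a methyl group and C1 a hydroxymethyl group, and the two are joined by a triple bond. As drawn, from left to right, this step is a 1,3-dipolar cycloaddition of a sulfine (a thiocarbonyl oxide) to an alkyne.

What must change? Two bonds form, C8-C1 and O5-C9, and a ring of five atoms closes through C1, C8, S6, O5 and C9. C8-S6 drops to a single bond. C1-C9, triple in partner B, is double in the product.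

A sceptic wants several things settled before trusting this drawing. Is there an intermediate to look for? The path has a single stage. Which pairing of frontier orbitals deserves attention? Between the two pairings, the gap from the HOMO of partner A to the LUMO of partner B at B3LYP-D3(BJ)/def2-SVP, 8.5 eV, is larger than the gap from the HOMO of partner B to the LUMO of partner A at B3LYP-D3(BJ)/def2-SVP, 3.8 eV.

What does the saddle point look like? The optimised structure has C8-C1 at 2.22 Å and O5-C9 at 2.25 Å at the transition state. The product has C8-C1 measuring 1.53 Å at the product end of the path and O5-C9 measuring 1.37 Å. Lengths alone leave open how much bonding exists at the saddle point, so bond orders have to be asked for. Here, by bond order is meant the Wiberg bond order in the IAO basis, by charge the IAO charge, at B3LYP-D3(BJ)/def2-SVP. C8-C1 has covered 36% of the way to its product bond order at the transition state, and O5-C9 has covered 24% of the way to its product bond order. On average the two forming bonds stand at 30% of their change in bond order. What of the bonds already drawn in the two partners? The saddle point has C8-S6 with a bond order of 1.29, C1-C9 with a bond order of 2.39 and S6-O5 with a bond order of 1.16. Has charge shifted on the alkyne carbon that is meeting oxygen? The calculation has a charge of -0.04 e on C9 at the reactant end of the path and a charge of 0.07 e on C9 at the transition state.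

Where between reactant and product does this structure lie? The saddle point is early.

Only now can the energy be asked for. Unless something else is named, an energy here is an enthalpy at ωB97M-V/def2-TZVP on geometries from B3LYP-D3(BJ)/def2-SVP in the gas phase and a barrier is counted from the separated molecules. How high is the climb? The calculation gives an 18.5 kcal/mol barrier in enthalpy above the separated molecules at ωB97M-V/def2-TZVP//B3LYP-D3(BJ)/def2-SVP in the gas phase. And where does the step end? The two sides of the step are separated by a -54.9 kcal/mol reaction energy in enthalpy between the separate, relaxed molecules of the two sides at ωB97M-V/def2-TZVP//B3LYP-D3(BJ)/def2-SVP in the gas phase.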